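Friends, here is the one drawing we have on the board: `CC(=O)N[c:1]1o[cH:6][cH:9][cH:5]1.N#C[C:8](C#N)=[CH2:2]>>CC(=O)N[C@@:1]12O[C@@H:6]([CH:9]=[CH:5]1)[C:8](C#N)(C#N)[CH2:2]2`. The forecaster thought of the furan ring as the four-carbon component, with C1 and C6 as its two ends. It reasoned that the alkene would supply the other two carbons, C2 and C8.

As drawn, from left to right, this step is a Diels-Alder reaction.

Partner A is `CC(=O)N[c:1]1[cH:5][cH:9][cH:6]o1`, which bears C1, C5, C6 and C9, and partner B is `[CH2:2]=[C:8](C#N)C#N`, which bears C2 and C8.

Let us read the drawing slowly before anything else goes up. The acetamide group stands on C1, with its nitrogen bonded directly to the ring. Both cyano groups stand on C8, and C2 is a bare methylene end carrying two hydrogens. Two bonds form, C1-C2 and C6-C8. C5-C9 rises to a double bond, while C1-C5, C9-C6 and C2-C8 each drop to a single bond. The ring oxygen stays bonded to C1 and to C6, and in the product it stands as a bridge between those two carbons. Every atom on the left of the arrow stands on the right, so nothing leaves.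

Now we follow the forecaster a little further. The forecaster reasoned that the nitrogen on C1 would push electron density through the ring. It judged that the two cyano groups would make the alkene a powerful acceptor. It argued that C2 should be the site of lowest electron density on that alkene. The forecaster reasoned that the ideal electronic match would join C6 to C2. It judged the drawn pairing of C1 with C2 to be the mismatched one. The forecaster expected a low barrier all the same, given an activated ring and a doubly substituted acceptor. It expected C1-C2 to be the shorter and more developed bond at the transition state, with C2 so short of electrons. It thought that C6-C8 would trail and stay long at a carbon loaded with both cyano groups. It concluded that reactant-like geometries with long forming bonds would place the transition state early.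

With that on the board, we turn to the calculation. Energies are given in electronic energy at ωB97M-V/def2-TZVP//B3LYP-D3(BJ)/def2-SVP in the gas phase, unless something else is named, and a barrier is counted from the separated molecules. How high is the climb? We find an 11.9 kcal/mol barrier in electronic energy above the separated molecules at ωB97M-V/def2-TZVP//B3LYP-D3(BJ)/def2-SVP in the gas phase. The blind forecast of 13.0 kcal/mol for the barrier in electronic energy above the separated molecules at ωB97M-V/def2-TZVP//B3LYP-D3(BJ)/def2-SVP in the gas phase lies 1.1 kcal/mol over the calculated value and counts as a hit.

Beyond the saddle point we write down a reaction energy of -15.0 kcal/mol in electronic energy between the separate, relaxed molecules of the two sides at ωB97M-V/def2-TZVP//B3LYP-D3(BJ)/def2-SVP in the gas phase.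

What sort of saddle point do we have? The optimised structure carries a single imaginary frequency of 359i cm-1, and the path has a single stage. Let us watch the motion in that mode. Of the stretching of the two forming bonds in the imaginary mode, C1-C2 makes up 81%.

Next come the two distances. For the bond to the methylene end, the optimised structure has a C1-C2 distance of 1.89 Å at the transition state. The forecast of 2.12 Å for C1-C2 is 0.23 Å longer than the calculated value. For the bond to the carbon bearing the cyano groups, we read off a C6-C8 distance of 2.60 Å. The forecast of 2.45 Å for C6-C8 is 0.15 Å shorter than the calculated value and counts as a hit. For comparison we also write down a C1-C2 distance of 1.57 Å at the product end of the path and a C6-C8 distance of 1.62 Å.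

Now the frontier orbitals of the two separate partners. The calculation places the HOMO of partner A at -5.7 eV at B3LYP-D3(BJ)/def2-SVP and the LUMO of partner B at -3.0 eV at B3LYP-D3(BJ)/def2-SVP. The gap from the HOMO of partner A to the LUMO of partner B at B3LYP-D3(BJ)/def2-SVP, 2.7 eV, is smaller than the gap from the HOMO of partner B to the LUMO of partner A at B3LYP-D3(BJ)/def2-SVP, 8.4 eV.

To say how far each bond has come, we need a scale, and here the bond orders are of Wiberg's kind, in the IAO basis and the charges are IAO charges, at B3LYP-D3(BJ)/def2-SVP. On that scale the two new bonds show a C1-C2 bond order of 0.56 at the transition state and a C6-C8 bond order of 0.18. Inside the old ring we note a C5-C9 bond order of 1.52, a C1-C5 bond order of 1.19 and a C9-C6 bond order of 1.36. On the alkene side stands a C2-C8 bond order of 1.29. How much charge has moved between the partners? Partner A has given up 0.35 e of charge at the transition state, and partner B has taken up 0.35 e of charge at the transition state. Back to the new bonds: C1-C2 has made 59% of its change in bond order at the transition state, and C6-C8 has made 21% of its change in bond order. On average the two forming bonds stand at 40% of their change in bond order.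

As to where the saddle point lies along the path, the blind forecast that the transition state would be early holds: this is an early transition state.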